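`[NH:1]=[NH+:9][NH-:6].[CH:7]#[CH:4]`

Two bonds have to be made, N1-C7 and N6-C4, while N1-N9 drops to a single bond and C7-C4 drops to a double bond; no bond breaks as drawn. The whole change is written `[NH:1]=[NH+:9][NH-:6].[CH:7]#[CH:4]>>[NH:1]1[NH:9][NH:6][CH:4]=[CH:7]1`. One reactant is `N=[NH+][NH-]`, labelled `[NH:1]=[NH+:9][NH-:6]`, an open chain of three nitrogen atoms with no carbon in it. Its terminal atom N1 carries one hydrogen and is joined by a double bond to the central atom N9. N9 carries one hydrogen and the formal positive charge. The other terminal atom, N6, is joined to N9 by a single bond and carries one hydrogen and the formal negative charge. The chain as a whole is neutral, with its two formal charges on neighbouring atoms. The other reactant is ethyne, `C#C`, labelled `[CH:7]#[CH:4]`: two carbon atoms, C7 and C4, joined by a triple bond, each with one hydrogen. Hydrogen is the only substituent on these atoms, so no other group sits on or next to a reacting atom. At the transition state the reacting atoms form a ring of five atoms. The product is `C1=CNNN1`, labelled `[NH:1]1[NH:9][NH:6][CH:4]=[CH:7]1`. It is a ring of five atoms that runs N1, N9, N6, C4, C7 and back to N1, with three nitrogen atoms in a row and two carbon atoms. All three nitrogen atoms are neutral in the product, and each keeps its one hydrogen. The one double bond of the ring lies between the two carbon atoms, and each of these keeps its hydrogen as well. Every hydrogen thus ends up on the atom that carried it in the reactants.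

36 reactions that we have computed ourselves make up a card of this reaction's class: each, as drawn, a 1,3-dipolar cycloaddition of an azimine to an alkyne, each with a path that joins its two ends; all of them pair an azimine with an internal alkyne or ethyne. A barrier counts from the separated molecules; all energies are electronic, at ωB97M-V/def2-TZVP//B3LYP-D3(BJ)/def2-SVP in the gas phase. On the card the middle eight tenths of the barriers run from 8.0 kcal/mol to 21.5 kcal/mol, around a median of 13.7 kcal/mol. Tried on its own members, each left out in turn, the median of the others misses the calculated barrier by 3.5 kcal/mol on the mean; 53% of these estimates lie within two kcal/mol. This reaction's own estimate, made without it, is 13.5 kcal/mol. Computed for this reaction itself, the barrier is 14.7 kcal/mol. That lies inside the span of the card's middle eight tenths. The estimate missed by 1.2 kcal/mol, too low; that is smaller than the card's mean error of 3.5 kcal/mol. At the saddle point, N1-C7: between 2.08 Å and 2.20 Å in eight of ten of the card's reactions, 2.16 Å by the card's estimate, 2.15 Å in the calculation; N6-C4: between 2.12 Å and 2.22 Å in eight of ten of the card's reactions, 2.19 Å by the card's estimate, 2.15 Å in the calculation. The saddle point is early, judged by how far the bond changes have come.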